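Start with the drawing, and with the two cyano groups you can find on it, each on a reacting atom: `N#C[C:9]1=[CH:1]C[CH:8]=[CH:4]1.N#C[C:3]#[CH:5]>>N#C[C:9]1=[CH:4][C@@H:8]2C[C@H:1]1[CH:5]=[C:3]2C#N`. The step drawn here, read from left to right, is a Diels-Alder reaction with an alkyne as the dienophile. What is the molecule on the left? It is a five-membered carbon ring with a double bond between C1 and C9 and another between C4 and C8. The single bond C9-C4 joins these two, and a methylene group closes the ring between C1 and C8. One cyano group stands on C9, an inner atom of the diene and the neighbour of C1. C1, C4 and C8 carry one hydrogen each. The two ends of the diene are therefore C1 and C8, and each of them touches the methylene group. And the other molecule? You have an alkyne with C3 and C5 joined by the triple bond; C3 bears the second cyano group and C5 a hydrogen. Which bonds change? Two bonds form, C1-C5 and C8-C3, each between an end of the diene and an end of the alkyne. The hydrogen-bearing C5 meets C1, the diene end next to the cyano-bearing C9, and the cyano-bearing C3 meets C8. C1-C9 drops to a single bond, and so does C4-C8. C9-C4 rises to a double bond. The triple bond C5-C3 drops to a double bond. At the saddle point the reacting atoms C1, C5, C3, C8, C4 and C9 form a ring of six atoms. What is new in the product? You now have a bicyclic skeleton: C1 and C8 are bridgeheads with one hydrogen each, linked through the methylene group, through C9 and C4, and through C5 and C3. Each cyano group stands on a carbon of a double bond. On geometries from B3LYP-D3(BJ)/def2-SVP throughout: electronic energies in the gas phase, with barriers from the separated molecules. -7.2 kcal/mol: by so much this step's barrier moves from B3LYP/def2-SVP, 18.0 kcal/mol, to B3LYP-D3(BJ)/def2-SVP, 10.8 kcal/mol. The class's own record, 78 steps computed alike: a median move of -8.5 kcal/mol, eight of ten from -9.8 kcal/mol to -7.3 kcal/mol: this step lies over the upper end of that span. Add the class's median to a barrier at B3LYP/def2-SVP: in eight of ten or more of these steps the sum lay within 1.3 kcal/mol of the barrier at B3LYP-D3(BJ)/def2-SVP; on a next step of the class allow for as much. On this step itself 18.0 kcal/mol with the median added gives 9.5 kcal/mol, 1.3 kcal/mol from the 10.8 kcal/mol at B3LYP-D3(BJ)/def2-SVP: within that allowance; that allowance is the span's longer side: a step can lie beyond the nearer end of the span and within the allowance; taken as it is, the barrier at B3LYP/def2-SVP misses that at B3LYP-D3(BJ)/def2-SVP by 7.2 kcal/mol; this step is itself among the 78 steps counted.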